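In `CCC[S@:9](=O)[O:4][CH2:6][C:8](C)=[CH2:1]>>CCC[S:9](=O)([CH2:1][C:8](C)=[CH2:6])=[O:4]`, which bond change has come further at the transition state, the making of C1-S9 or the breaking of C6-O4, and what barrier does the step carry?

The step drawn here, read from left to right, is a [2,3] rearrangement of an allyl sulfinate to an allyl sulfone.

The reactant `[CH2:1]=[C:8](C)[CH2:6][O:4][S@@:9](=O)CCC` has a propyl group and a doubly bonded oxygen on S9. S9 is also joined to O4, and O4 to the methylene carbon C6. C6 stands on C8, which bears a methyl group and a double bond to the terminal carbon C1. In the product `[CH2:6]=[C:8](C)[CH2:1][S:9](=O)(=[O:4])CCC`, S9 is joined to C1 and carries two doubly bonded oxygens. Two bonds change outright: C1-S9 forms and C6-O4 breaks. The drawing also shows that C1-C8 drops to a single bond, C8-C6 rises to a double bond and O4-S9 rises to a double bond.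

Does the path pass through an intermediate on its way between these structures? The path has a single stage. At the transition state the reacting atoms form a ring of five atoms: C1, C8, C6, O4 and S9. How long are the two bonds there? The saddle point has lengths of 2.54 Å for C1-S9 and 2.09 Å for C6-O4 at the transition state. For scale, the two ends of the path offer C6-O4 measuring 1.43 Å at the reactant end of the path and C1-S9 measuring 1.85 Å at the product end of the path.

How far has each bond come? Here the bond orders are of Wiberg's kind, in the IAO basis and the charges are IAO charges, at B3LYP-D3(BJ)/def2-SVP. C1-S9 has made 29% of its change in bond order at the transition state, and C6-O4 has made 63% of its change in bond order. Along the path C1-S9 lags behind C6-O4. Where does the saddle point lie between reactant and product? The two forming and breaking bonds have made 46% of their change in bond order on average at the transition state, and the transition state is central.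

What happens to the charge on the oxygen that leaves carbon? The calculation places -0.57 e on O4 at the reactant end of the path and -0.76 e on O4 at the transition state. The sulfur atom carries 1.21 e on S9 at the reactant end of the path and 1.42 e on S9 at the transition state.

How high is the climb, and where does the step end? For the energies, the setting, unless another is named: electronic energy, ωB97M-V/def2-TZVP//B3LYP-D3(BJ)/def2-SVP, the gas phase, with a barrier measured from the minimum at the reactant end of the path. The calculation gives a barrier of 37.0 kcal/mol at ωB97M-V/def2-TZVP//B3LYP-D3(BJ)/def2-SVP in the gas phase, in electronic energy, above the minimum at the reactant end of the path. The step ends with a -8.8 kcal/mol reaction energy at ωB97M-V/def2-TZVP//B3LYP-D3(BJ)/def2-SVP in the gas phase, in electronic energy, between the minima at the two ends of the path.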